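`C[N:5]([Cl:1])[B-:6]1([c:8]2cc(F)cc(F)c2)OCCO1`

Which groups sit at the reacting atoms? N5 carries a methyl group and Cl1, and it is bonded to B6. B6 bears a negative formal charge, two ring oxygens and C8 of a phenyl ring with two fluorine atoms. Written out, the reaction is `C[N:5]([Cl:1])[B-:6]1([c:8]2cc(F)cc(F)c2)OCCO1>>C[N:5]([B:6]1OCCO1)[c:8]1cc(F)cc(F)c1.[Cl-:1]`. The step drawn here, read from left to right, is a shift of carbon from boron to nitrogen with loss of chloride.

Which bonds have to change? C8-N5 forms, C8-B6 breaks and N5-Cl1 breaks. On the right, N5 bears the methyl group, the ring through C8 and a neutral B6 that keeps its two oxygens, and chloride stands apart.

How hard should the shift be? The forecaster pictured the migrating aryl group as a nucleophile attacking N5. It reasoned that the anionic boron and its two oxygens would leave the boron-carbon bond eager to migrate. The forecaster judged the nitrogen-chlorine bond weak and chloride an excellent leaving group. The fluorinated ring was thought to slow the migration somewhat, since the migrating carbon should carry partial positive character. These opposing effects would then settle the height of the barrier.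

How much energy should the whole step set free? The forecaster argued that a weak nitrogen-chlorine bond and a charge-bearing boron-carbon bond would be traded for a strong aryl carbon-nitrogen bond. It expected the nitrogen lone pair to conjugate into the trigonal boron of a neutral product. The two oxygens should stabilize that boron too. The release of charge onto chloride should add to the drive.

How high is the saddle point? What follows is electronic energy at ωB97M-V/def2-TZVP on geometries from B3LYP-D3(BJ)/ma-def2-SVP (with p functions on hydrogen) in a conductor-like polarizable continuum model of tetrahydrofuran, with each barrier counted from the reactant at its lowest located minimum, wherever nothing else is named; the geometries were optimised in that medium too. The calculation finds a barrier that comes to 23.2 kcal/mol above the reactant at its lowest located minimum, in electronic energy at ωB97M-V/def2-TZVP//B3LYP-D3(BJ)/ma-def2-SVP (with p functions on hydrogen) in a conductor-like polarizable continuum model of tetrahydrofuran. The blind forecast of 14.0 kcal/mol for the barrier in electronic energy above the reactant at its lowest located minimum at ωB97M-V/def2-TZVP//B3LYP-D3(BJ)/ma-def2-SVP (with p functions on hydrogen) in a conductor-like polarizable continuum model of tetrahydrofuran lies 9.2 kcal/mol under the calculated value.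

What if the count starts at the end of the path itself? The step then has a barrier that comes to 23.2 kcal/mol above the minimum at the reactant end of the path, in electronic energy at ωB97M-V/def2-TZVP//B3LYP-D3(BJ)/ma-def2-SVP (with p functions on hydrogen) in a conductor-like polarizable continuum model of tetrahydrofuran.

What does the choice of functional do to the height? With level after level on the same structures (the saddle point and the minima on both sides, from B3LYP-D3(BJ)/ma-def2-SVP (with p functions on hydrogen)), the barrier in electronic energy above the reactant at its lowest located minimum in a conductor-like polarizable continuum model of tetrahydrofuran reads 13.2 kcal/mol at B3LYP-D3(BJ)/ma-def2-SVP (with p functions on hydrogen), 15.8 kcal/mol at B3LYP-D3(BJ)/def2-TZVP, 24.1 kcal/mol at M06-2X/def2-TZVP and 23.2 kcal/mol at ωB97M-V/def2-TZVP.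

Where does the step lead? The path ends with a reaction energy that comes to -64.2 kcal/mol between the minima at the two ends of the path, in electronic energy at ωB97M-V/def2-TZVP//B3LYP-D3(BJ)/ma-def2-SVP (with p functions on hydrogen) in a conductor-like polarizable continuum model of tetrahydrofuran. The same path carries a reaction energy that comes to -73.1 kcal/mol between the minima at the two ends of the path, in electronic energy at B3LYP-D3(BJ)/ma-def2-SVP (with p functions on hydrogen) in a conductor-like polarizable continuum model of tetrahydrofuran. The calculation also reaches a reaction energy that comes to -59.9 kcal/mol between the separate, relaxed molecules of the two sides, in electronic energy at ωB97M-V/def2-TZVP//B3LYP-D3(BJ)/ma-def2-SVP (with p functions on hydrogen) in a conductor-like polarizable continuum model of tetrahydrofuran. The blind forecast of -50.0 kcal/mol for the reaction energy in electronic energy between the separate, relaxed molecules of the two sides at ωB97M-V/def2-TZVP//B3LYP-D3(BJ)/ma-def2-SVP (with p functions on hydrogen) in a conductor-like polarizable continuum model of tetrahydrofuran lies 9.9 kcal/mol over the calculated value.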